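The forecaster in this case could see the structures, the bonds that change, the level and the medium, and it could see no number of the calculation. The step as drawn is `CCOC(=O)[C@@H:8]([CH:2]=[CH2:6])[O:5][C:1](C(Cl)(Cl)Cl)=[NH:4]>>CCOC(=O)/[CH:8]=[CH:2]/[CH2:6][NH:4][C:1](C(Cl)(Cl)Cl)=[O:5]`. As drawn, from left to right, this step is a [3,3]-sigmatropic rearrangement of an allylic imidate to an amide (the Overman type).

In the reactant, O5 links C1 to C8. C1 carries the trichloromethyl group and a double bond to N4. C8 carries the ester group, a hydrogen and the vinyl group, whose double bond is C2-C6. Read from end to end, the reacting atoms make a chain of six: N4, C1, O5, C8, C2, C6. Comparing the two sides, N4-C6 forms and O5-C8 breaks. C1-O5 rises to a double bond and N4-C1 drops to a single bond. C8-C2 rises to a double bond and C2-C6 drops to a single bond. In the product, the ester group stands on the double bond C8-C2, and the nitrogen N4 is bonded to C6.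

The forecaster reasoned that this exchange of bonds should release a good deal of energy. It argued that the exchange alone should pull the transition state toward the reactant side. It still expected a central transition state, with the cyclic array keeping the two bond changes balanced.

For the lengths, it reasoned that N4 should be a good nucleophile and that C6 should be an unhindered terminal carbon. That was thought to favour progress in N4-C6. The forecaster reasoned that the new double bond C8-C2 should gain conjugation with the ester group, and that this should help O5-C8 to break. It thought that the same ester group should disfavour cationic character at C8, so the breaking bond should not run far ahead. The forecaster concluded that the two partial bonds should be of similar length, with the forming bond the slightly longer one.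

For the energy, it reasoned that the trichloromethyl group should lower the barrier by making N4 more willing to give up its double bond.

Now the computed path. The path runs in one stage. At the saddle point the reacting atoms form a ring of six atoms, in the chair form. The bond that breaks starts from an O5-C8 distance of 1.45 Å at the reactant end of the path. The optimised saddle point has an O5-C8 distance of 1.96 Å at the transition state. The forecast of 2.02 Å for O5-C8 was 0.06 Å too long, which counts as a hit. For the bond that forms, the same structure has an N4-C6 distance of 2.32 Å. The forecast of 2.12 Å for N4-C6 was 0.20 Å too short. That bond ends at an N4-C6 distance of 1.45 Å at the product end of the path.

How far each bond has come is a separate question from its length. Charges are IAO charges and bond orders are Wiberg bond orders in the IAO basis, at B3LYP-D3(BJ)/def2-SVP. The saddle point carries an N4-C6 bond order of 0.24 at the transition state and an O5-C8 bond order of 0.39. On C1 it has a C1-O5 bond order of 1.35 beside an N4-C1 bond order of 1.61. On C2 it has a C8-C2 bond order of 1.35 beside a C2-C6 bond order of 1.58. As a share of the whole change, N4-C6 has made 24% of its change in bond order, and O5-C8 has made 56% of its change in bond order. The two forming and breaking bonds have made 40% of their change in bond order on average. The blind forecast that the transition state would be central holds: the saddle point is central. At the transition state, O5-C8 is further along than N4-C6. The two bond changes are less balanced, and the breaking bond is further ahead, than the forecaster expected. For the oxygen, the calculation sets O5 with a charge of -0.33 e at the reactant end of the path beside O5 with a charge of -0.43 e at the transition state. For the nitrogen, the pair is N4 with a charge of -0.47 e at the reactant end of the path and N4 with a charge of -0.44 e at the transition state.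

The energies remain. Barriers are counted from the reactant at its lowest located minimum; unless something else is named they are given in electronic energy, in the gas phase, at ωB97M-V/def2-TZVP//B3LYP-D3(BJ)/def2-SVP. Between the two sides, the computed result is a reaction energy of -21.2 kcal/mol in electronic energy between the separate, relaxed molecules of the two sides at ωB97M-V/def2-TZVP//B3LYP-D3(BJ)/def2-SVP in the gas phase. For the passage over the saddle point, the calculation gives a barrier of 36.1 kcal/mol in electronic energy above the reactant at its lowest located minimum at ωB97M-V/def2-TZVP//B3LYP-D3(BJ)/def2-SVP in the gas phase. The blind forecast of 27.0 kcal/mol for the barrier in electronic energy above the reactant at its lowest located minimum at ωB97M-V/def2-TZVP//B3LYP-D3(BJ)/def2-SVP in the gas phase was 9.1 kcal/mol too low.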